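Like any chemist handed a scheme with no data beside it, the forecaster could see the drawn structures, the two bonds that change, the level and the medium, and it could see no number from the calculation. The scheme is this: `n1n[nH]c(-c2c(-c3ccc(cc3)CN3[C@H](CCCC)[N:9](CCC[CH2:3][Br:4])C(C3=O)(C)C)cccc2)n1>>c1cc(c(cc1)-c1nnn[nH]1)-c1ccc(CN2[C@@H]([N+:9]3(CCC[CH2:3]3)C(C2=O)(C)C)CCCC)cc1.[Br-:4]`. In kind, the step is a cyclisation in which an amine displaces bromide from its own chain.

In the reactant N9 carries a chain of four carbons, and the end of that chain, C3, bears Br4. The product is drawn with two five-membered rings sharing one positively charged nitrogen, beside a bromide ion. N9-C3 forms and C3-Br4 breaks.

The forecaster reasoned that two neutral groups become a cation and an anion here. It expected only their mutual attraction and the large molecule around them to offset that separation. The forecaster argued that the two methyl groups and the butyl chain near N9 would make it a poor nucleophile. It expected the neighbouring amide nitrogen and the carbonyl group to deactivate the lone pair as well. Bromide should be a good leaving group, but the forecaster judged that the barrier would stand above that of a simple amine. For the transition state, the forecaster reasoned that the carbon-bromine bond must stretch before the charge separation pays off. It expected the forming bond to N9 to be fairly short, though the groups around N9 should keep it somewhat long.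

Now for the numbers. A neural network potential named OrbMol v2 produced both energies and geometries. Counting starts at the minimum at the start of the path, with gas-phase electronic energy, unless said otherwise.

How high is the climb? The computation gives a barrier of 21.1 kcal/mol. The blind forecast of 26.0 kcal/mol for the barrier came out 4.9 kcal/mol too high. The step as drawn has a reaction energy of -10.4 kcal/mol from one end of the path to the other, the products lying together as an ion pair. The path was followed from a single initial conformer.

Next come the two bonds themselves. The bond orders are of Wiberg's kind, from GFN2-xTB. The computed structure has C3-Br4 with a bond order of 0.57 at the saddle, beside N9-C3 with a bond order of 0.30.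

For the bond to bromine, the optimised structures give C3-Br4 at 1.96 Å at the path's start, next to C3-Br4 measuring 2.48 Å at the saddle point. The guess of 2.50 Å for C3-Br4 proved 0.02 Å too long.

For the new bond, the structures give an N9-C3 distance of 1.52 Å in the path's last minimum, next to N9-C3 measuring 2.11 Å at the saddle. The forecast of 2.05 Å for N9-C3 proved 0.06 Å too short. The potential imitates ωB97M-V/def2-TZVPD.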